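Here is the step as drawn: `c1(C)n[c:5](c(cc1-c1ccncc1C)C#N)[O-:8].[Cl:7][CH2:4]C(=O)NC>>c1c(c(C)cnc1)-c1cc([c:5]([O:8][CH2:4]C(NC)=O)nc1C)C#N.[Cl-:7]`. In the substrate, O8 carries the negative charge and sits on C5, a ring carbon flanked by the ring nitrogen and by the carbon that bears the cyano group. In the chloroacetamide, C4 is a methylene carbon with Cl7 on one side and the amide carbonyl on the other. As drawn, the step is a displacement of halide from an alkyl halide by an aryloxide. Reading across the arrow, O8-C4 forms and C4-Cl7 breaks. In the product, O8 bridges C5 and C4.

A note for the numbers below: GFN2-xTB supplied charges and Wiberg bond orders. How long are the two reacting bonds at the saddle point? Do O8, C4 and Cl7 line up there? What bond orders do those two bonds have, and what of C5-O8, drawn as a single bond on both sides? Which partner gives up charge?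

The computed structure shows lengths of 1.88 Å for O8-C4 and 2.39 Å for C4-Cl7 in the transition state, with O8-C4-Cl7 at 173° in the transition structure. Beside these stand C4-Cl7 measuring 1.80 Å at the reactant end and O8-C4 measuring 1.44 Å at the path's end. For the bonds themselves, the computation yields a bond order of 0.46 for O8-C4 at the saddle, a bond order of 0.36 for C4-Cl7 and a bond order of 1.37 for C5-O8. On the matter of charge, the substrate has given up charge at the transition state, and the chloroacetamide has taken up charge at the transition state.

Two questions remain: how large is the barrier, and how do the two sides compare? For the energies, gas-phase free energy (low modes after Grimme, 1 atm and 298 K) is meant, counted from the isolated molecules, unless noted. Energies and structures were computed with OrbMol v2, which is a neural network potential. The calculation puts this step at a barrier of 21.2 kcal/mol. For the balance between reactants and products, it reports a reaction energy that comes to 13.4 kcal/mol between the separated, relaxed molecules of both sides. The barrier rests on one starting conformer. The potential imitates ωB97M-V with def2-TZVPD. The uphill reaction energy belongs to the gas phase, where nothing solvates the small halide ion; in a polar solvent such an alkylation as a rule runs downhill.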